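What exactly happens when these two molecules react, and how high is the barrier on the way?

Good question; let us begin with what the drawing itself shows. `C[N-:6][N+:5]#[C:4]C(F)(F)F.C1COC([C:9]#[CH:3])O1>>C[n:6]1[n:5][c:4](C(F)(F)F)[cH:3][c:9]1C1OCCO1`

In the left-hand molecule a methyl group sits on N6, which carries the negative formal charge. Next to it stands N5 with the positive formal charge, triple-bonded to C4, and C4 bears a trifluoromethyl group. In the other molecule C3 carries a hydrogen and is triple-bonded to C9, and C9 bears a five-membered ring with two oxygen atoms in it. On the right-hand side N6 keeps its methyl group, C4 its trifluoromethyl group, C3 its hydrogen and C9 its oxygen-bearing ring. The two ends of the left-hand molecule, C4 and N6, now stand joined to the two alkyne carbons, C3 and C9, in a new ring of five atoms. Two bonds must form for that, C4-C3 and N6-C9. C4-N5 and C3-C9, drawn triple on the left, now stand inside that ring. The formal charges on N5 and N6 are gone.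

The step drawn here, read from left to right, is a 1,3-dipolar cycloaddition of a nitrile imine to an alkyne.

Two conventions come in here, ahead of any number. The setting, unless another is named: electronic energy, B3LYP-D3(BJ)/def2-SVP, the gas phase, with a barrier measured from the complex of the two partners. By bond order is meant the Wiberg bond order in the IAO basis, by charge the IAO charge.

Keep your eye on C4-C3 and N6-C9 as we walk along the path. Where does the transition state lie? In the calculation, the transition state lies at 19% of the stretch of the path in which the bonds change. The atoms to look at there are C4 and C3, and N6 and C9. 19% of the way along the stretch of the path in which the bonds change, the electronic energy at B3LYP-D3(BJ)/def2-SVP in the gas phase lies 6.9 kcal/mol above the complex of the two partners; C4-C3 measures 2.31 Å (bond order 0.22), N6-C9 measures 2.51 Å (0.15).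

How high is the barrier? The climb comes out as a 6.9 kcal/mol barrier at B3LYP-D3(BJ)/def2-SVP in the gas phase, in electronic energy, above the complex of the two partners, and beside it stands a 10.0 kcal/mol barrier at ωB97M-V/def2-TZVP//B3LYP-D3(BJ)/def2-SVP in the gas phase, in electronic energy, above the complex of the two partners.

How far have the two forming bonds changed at the transition state? At the transition state the two forming bonds stand, on average, at 14% of their change in bond order; under 40% counts as early and over 60% as late, so it is early; the per cent of the stretch measures something else, the place on the way. Along the path the bonds change in one stage.

Now look at C4-C3 and N6-C9 again. 97% of the way along the stretch of the path in which the bonds change, the electronic energy at B3LYP-D3(BJ)/def2-SVP in the gas phase lies 83.9 kcal/mol below the complex of the two partners; C4-C3 measures 1.46 Å (bond order 1.25), N6-C9 measures 1.49 Å (1.15). The point at 97% of that stretch is not the path's end: its energy stands 29.7 kcal/mol above the minimum at the product end of the path. The calculation gives a -113.6 kcal/mol reaction energy at B3LYP-D3(BJ)/def2-SVP in the gas phase, in electronic energy, between the minima at the two ends of the path.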